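At the reactant end of the path, the two partners carry every bond as drawn: `N#CC[C:4](CC#N)=[O+:7][O-:2].Brc1ccc(C[OH:6])cc1>>N#CC[C:4](CC#N)([O:7][OH:2])[O:6]Cc1ccc(Br)cc1`. The left-hand molecule has C4 at its centre. C4 carries two methylene groups, each ending in a cyano group, and a double bond to O7. O7 bears a formal positive charge and is joined to O2, which bears a formal negative charge. The right-hand molecule is an alcohol: O6 holds H6 and a methylene group, and that methylene group stands on a benzene ring with a bromine atom. The step drawn here, read from left to right, is an addition of the O-H bond of a single water or alcohol molecule across a carbonyl oxide, computed in the gas phase.

Lay the two sides of the drawing against each other. C4-O6 forms, a new bond between the two molecules. O2-H6 forms and O6-H6 breaks, so H6 passes from O6 to O2. C4-O7 drops to a single bond. On the right-hand side C4 has four single bonds, to the two methylene carbons, O7 and O6. The formal charges on O7 and O2 are gone, and the cyano groups, the benzene ring and the bromine atom stand as they did on the left.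

For the bonds, by bond order is meant the Wiberg bond order in the IAO basis, by charge the IAO charge. From here on, energies are given in electronic energy at B3LYP-D3(BJ)/def2-SVP in the gas phase and a barrier is counted from the complex of the two partners, unless something else is named. Where on the path does the transition state lie? The transition state is reached at 34% of the stretch of the path in which the bonds change. At that point the eye goes to C4, O6, O2 and H6: at 34% of the stretch of the path in which the bonds change, the electronic energy at B3LYP-D3(BJ)/def2-SVP in the gas phase is 9.7 kcal/mol above the complex of the two partners, with C4-O6 at 1.99 Å (bond order 0.35), O2-H6 at 1.47 Å (0.27), O6-H6 at 1.07 Å (0.61).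

How high is this saddle point? The climb comes out as a 9.7 kcal/mol barrier above the complex of the two partners, in electronic energy at B3LYP-D3(BJ)/def2-SVP in the gas phase. Beside it stands an 8.5 kcal/mol barrier above the complex of the two partners, in electronic energy at ωB97M-V/def2-TZVP//B3LYP-D3(BJ)/def2-SVP in the gas phase.

Is the transition state early or late? Early or late is judged here by the bond orders: on average the three forming and breaking bonds have come 26% of their way at the transition state (early under 40%, late over 60%), which makes it early; the place on the way, in per cent of the stretch, is a second measure. The path runs in one stage.

What has become of the bonds at C4, O2 and H6 toward the far end of the stretch? At 99% of the stretch of the path in which the bonds change, the electronic energy at B3LYP-D3(BJ)/def2-SVP in the gas phase is 22.5 kcal/mol below the complex of the two partners, with C4-O6 at 1.42 Å (bond order 0.95), O2-H6 at 0.98 Å (0.79), O6-H6 at 1.81 Å (0.07). At 99% of that stretch the path is not yet at its end: the energy there lies 9.8 kcal/mol above the minimum at the product end of the path. The calculation gives a reaction energy that comes to -32.3 kcal/mol between the minima at the two ends of the path, in electronic energy at B3LYP-D3(BJ)/def2-SVP in the gas phase.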